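`COC(=O)[C:2](/[CH:1]=[CH:7]/C1OCCO1)=[N+:6]=[N-:5]`

The position that varies in this series is the group on C7. The groups tried there are methoxy, acetoxy, acetyl(methyl)amino and (methoxycarbonyl)methyl, along with those drawn in `COC(=O)[C:2](/[CH:1]=[CH:7]/C1OCCO1)=[N+:6]=[N-:5]`, `COC(=O)[C:2](/[CH:1]=[CH:7]/c1ccccn1)=[N+:6]=[N-:5]`, `COC(=O)[C:2](/[CH:1]=[CH:7]/c1ccncc1)=[N+:6]=[N-:5]` and `COC(=O)[C:2](/[CH:1]=[CH:7]/c1cccc(C#N)c1)=[N+:6]=[N-:5]`. All reactants share a common frame, seen in `COC(=O)[C:2](/[CH:1]=[CH:7]/C1OCCO1)=[N+:6]=[N-:5]`: C2 bears a methyl ester and the diazo unit, and it is joined to the alkene carbon C1, which is doubly bonded to C7. The reaction of that member, with its labels, is `COC(=O)[C:2](/[CH:1]=[CH:7]/C1OCCO1)=[N+:6]=[N-:5]>>COC(=O)[C:2]1=[CH:1][C@H:7](C2OCCO2)[N:5]=[N:6]1`. The same change runs through every member. The terminal nitrogen N5 reaches back to C7, and C7-N5 forms. C7-C1 and C2-N6 drop to single bonds, and C1-C2 rises to a double bond. The drawn product of every member has a five-membered ring that holds two neighbouring nitrogens.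

The varied group stands directly on the carbon that takes up the new bond to N5. As drawn, the groups fall into sets by the atom that joins them to C7. Oxygen joins acetoxy and methoxy, and nitrogen joins acetyl(methyl)amino. A carbon of a six-membered ring joins the groups of `COC(=O)C(/C=C/c1ccccn1)=[N+]=[N-]`, `COC(=O)C(/C=C/c1ccncc1)=[N+]=[N-]` and `COC(=O)C(/C=C/c1cccc(C#N)c1)=[N+]=[N-]`. A saturated carbon joins (methoxycarbonyl)methyl and the group of `COC(=O)C(/C=C/C1OCCO1)=[N+]=[N-]`. How high is the barrier to ring closure in each member, and which other quantity changes from member to member along with it?

For all that comes next, unless something else is named, an energy here is an electronic energy at ωB97M-V/def2-TZVP on geometries from B3LYP-D3(BJ)/def2-SVP in the gas phase, and a barrier is counted from the minimum at the reactant end of the path. Two groups from different sets open the comparison: the barrier in electronic energy above the minimum at the reactant end of the path at ωB97M-V/def2-TZVP//B3LYP-D3(BJ)/def2-SVP in the gas phase for the 2-pyridyl member, 28.4 kcal/mol, is lower than that for the 1,3-dioxolan-2-yl member, 29.9 kcal/mol. The group joined through nitrogen meets one joined through oxygen in the next pair, where the barrier in electronic energy above the minimum at the reactant end of the path at ωB97M-V/def2-TZVP//B3LYP-D3(BJ)/def2-SVP in the gas phase for the acetyl(methyl)amino member, 27.7 kcal/mol, is lower than that for the methoxy member, 29.1 kcal/mol. The acetoxy group is set beside the (methoxycarbonyl)methyl group: the barrier in electronic energy above the minimum at the reactant end of the path at ωB97M-V/def2-TZVP//B3LYP-D3(BJ)/def2-SVP in the gas phase for the (methoxycarbonyl)methyl member, 29.0 kcal/mol, and that for the acetoxy member, 28.7 kcal/mol, are about the same. Two members of one set remain, and the barrier in electronic energy above the minimum at the reactant end of the path at ωB97M-V/def2-TZVP//B3LYP-D3(BJ)/def2-SVP in the gas phase for the 4-pyridyl member, 28.4 kcal/mol, and that for the 3-cyanophenyl member, 28.3 kcal/mol, are about the same. The barriers cover a range of 2.2 kcal/mol between the lowest and the highest value of the barrier in electronic energy above the minimum at the reactant end of the path at ωB97M-V/def2-TZVP//B3LYP-D3(BJ)/def2-SVP in the gas phase in the series.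

What does ring closure give between the two ends of the path? The reaction energies can be read set by set. The two groups joined through oxygen come out with a reaction energy of -0.9 kcal/mol in electronic energy between the minima at the two ends of the path at ωB97M-V/def2-TZVP//B3LYP-D3(BJ)/def2-SVP in the gas phase for the methoxy member and a reaction energy of -2.4 kcal/mol in electronic energy between the minima at the two ends of the path at ωB97M-V/def2-TZVP//B3LYP-D3(BJ)/def2-SVP in the gas phase for the acetoxy member. The group joined through nitrogen has a reaction energy of -0.2 kcal/mol in electronic energy between the minima at the two ends of the path at ωB97M-V/def2-TZVP//B3LYP-D3(BJ)/def2-SVP in the gas phase for the acetyl(methyl)amino member. The set joined through a carbon of a six-membered ring holds a reaction energy of -3.2 kcal/mol in electronic energy between the minima at the two ends of the path at ωB97M-V/def2-TZVP//B3LYP-D3(BJ)/def2-SVP in the gas phase for the 2-pyridyl member, a reaction energy of -1.2 kcal/mol in electronic energy between the minima at the two ends of the path at ωB97M-V/def2-TZVP//B3LYP-D3(BJ)/def2-SVP in the gas phase for the 4-pyridyl member and a reaction energy of -1.7 kcal/mol in electronic energy between the minima at the two ends of the path at ωB97M-V/def2-TZVP//B3LYP-D3(BJ)/def2-SVP in the gas phase for the 3-cyanophenyl member. The last set shows a reaction energy of -6.2 kcal/mol in electronic energy between the minima at the two ends of the path at ωB97M-V/def2-TZVP//B3LYP-D3(BJ)/def2-SVP in the gas phase for the 1,3-dioxolan-2-yl member and a reaction energy of -7.3 kcal/mol in electronic energy between the minima at the two ends of the path at ωB97M-V/def2-TZVP//B3LYP-D3(BJ)/def2-SVP in the gas phase for the (methoxycarbonyl)methyl member.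

The next quantity sits on the atom that carries the varied group. By bond order is meant the Wiberg bond order in the IAO basis, by charge the IAO charge, at B3LYP-D3(BJ)/def2-SVP. What charge does C7 hold at the saddle point, set by set? The groups joined through oxygen give a charge of 0.04 e on C7 at the transition state of the methoxy member and a charge of 0.01 e on C7 at the transition state of the acetoxy member. The group joined through nitrogen gives a charge of -0.06 e on C7 at the transition state of the acetyl(methyl)amino member. The three groups joined through a carbon of a six-membered ring give a charge of -0.17 e on C7 at the transition state of the 2-pyridyl member, a charge of -0.17 e on C7 at the transition state of the 4-pyridyl member and a charge of -0.17 e on C7 at the transition state of the 3-cyanophenyl member. The two joined through a saturated carbon give a charge of -0.19 e on C7 at the transition state of the 1,3-dioxolan-2-yl member and a charge of -0.16 e on C7 at the transition state of the (methoxycarbonyl)methyl member. N5 is the partner of C7 in the new bond. There the calculation has a charge of -0.12 e on N5 at the transition state of the methoxy member and a charge of -0.06 e on N5 at the transition state of the 2-pyridyl member.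

One question remains for the two pyridyl groups, which differ only in the place of the ring nitrogen: where on the path does the saddle point lie? In the optimised structures, the transition state of the 2-pyridyl member is early, while the transition state of the 4-pyridyl member is central.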